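`N[c:1]1[n:9]o[cH:6][cH:4]1`

Which bonds have to be made and broken, from C6-N9 to C1-N9, in the step `N[c:1]1[n:9]o[cH:6][cH:4]1>>N[C:1]1=[CH:4][CH:6]2O[N:9]12`? A carbon-nitrogen bond forms, an aromatic carbon-carbon bond becomes a double bond, an aromatic carbon-carbon bond becomes a single bond, an aromatic carbon-nitrogen bond becomes a single bond, an aromatic carbon-oxygen bond becomes a single bond and an aromatic nitrogen-oxygen bond becomes a single bond: this step and the other members of its class, steps that start from one molecule, taken from two public data sets and computed anew, share this pattern of bonds. The class takes in which changing bonds share an atom and leaves out all else in a structure; in size the members go up to 10 non-hydrogen atoms.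

What is the reactant? It is `N[c:1]1[cH:4][cH:6]o[n:9]1`, an isoxazole: a five-membered aromatic ring in which C1, N9, the ring oxygen, C6 and C4 stand in turn. An amino group sits on C1, and C4 and C6 carry one hydrogen each. N9 carries no hydrogen and is bonded to C1 and to the oxygen.

Which bond is made? C6-N9 forms, across the ring, between two atoms that are both bonded to the oxygen.

What becomes of the other three ring bonds on the list? C6-C4 drops to a single bond, C1-N9 drops to a single bond, and C1-C4 rises to a double bond.

What is new in the product? In `N[C:1]1=[CH:4][CH:6]2O[N:9]12`, a four-membered ring of C1, C4, C6 and N9 shares the C6-N9 bond with a three-membered ring of C6, N9 and the oxygen. C6 is now a saturated carbon bearing one hydrogen, and N9 bears three ring bonds, to C1, C6 and the oxygen.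

On geometries from B3LYP-D3(BJ)/def2-SVP throughout: electronic energies in the gas phase, with barriers from the minimum at the reactant end of the path. 91.7 kcal/mol at M06-2X/def2-TZVP, 90.8 kcal/mol at ωB97M-V/def2-TZVP: this step's barrier moves by -0.9 kcal/mol between the two. Its class, 33 steps computed alike, has a median of -1.3 kcal/mol for that change, with eight of ten from -1.9 kcal/mol to -1.1 kcal/mol: this step lies over the upper end of that span. For a next step computed alike expect the barrier at ωB97M-V/def2-TZVP within 0.6 kcal/mol of its barrier at M06-2X/def2-TZVP plus the class's median: of the steps counted, eight of ten or more bear that out. This step itself: 91.7 kcal/mol at M06-2X/def2-TZVP against 90.8 kcal/mol at ωB97M-V/def2-TZVP, 0.9 kcal/mol apart; with the median added 90.4 kcal/mol, 0.4 kcal/mol apart: within the allowance; the allowance is the longer of the span's two sides from the median, so a step beyond the end nearer the median can still lie within the allowance. This step is itself among the 33 steps counted.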